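`CCC/[C:2](C)=[S+:4]/[O-:6].CC(=O)[C:1]#[CH:7]`

In the sulfine, C2 carries a propyl and a methyl group and is doubly bonded to S4, which bears O6. In the alkyne, C1 carries an acetyl group and is triply bonded to C7, which bears only hydrogen. The reaction as drawn is `CCC/[C:2](C)=[S+:4]/[O-:6].CC(=O)[C:1]#[CH:7]>>CCC[C@@:2]1(C)[S:4][O:6][C:1](C(C)=O)=[CH:7]1`. As drawn, from left to right, this step is a 1,3-dipolar cycloaddition of a sulfine (a thiocarbonyl oxide) to an alkyne. Two new bonds form, C2-C7 and O6-C1; C2-S4 drops to a single bond and C7-C1 drops to a double bond. The product as drawn holds a five-membered ring.

The forecaster reasoned that the acetyl group lowered the empty orbital of the alkyne. It reasoned that this would ease the barrier. Pyramidalising C2 and bending the alkyne should cost some energy at the transition state. The forecaster expected the step to run downhill, with two new sigma bonds gained for the pi bonds consumed. A weak sulfur-oxygen single bond and the five-membered ring of the product should trim that gain.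

For the numbers that come next, the level is ωB97M-V/def2-TZVP//B3LYP-D3(BJ)/def2-SVP in the gas phase and the energies are given in electronic energy, unless something else is named; a barrier is counted from the separated molecules. The calculation gives a 20.4 kcal/mol barrier in electronic energy above the separated molecules at ωB97M-V/def2-TZVP//B3LYP-D3(BJ)/def2-SVP in the gas phase. The blind forecast of 18.0 kcal/mol for the barrier in electronic energy above the separated molecules at ωB97M-V/def2-TZVP//B3LYP-D3(BJ)/def2-SVP in the gas phase lies 2.4 kcal/mol under the calculated value.

The kinds of energy can now be taken in turn. Zero-point energy enters with a 21.2 kcal/mol barrier in electronic energy with zero-point energy above the separated molecules at ωB97M-V/def2-TZVP//B3LYP-D3(BJ)/def2-SVP in the gas phase. Enthalpy brings a 20.7 kcal/mol barrier in enthalpy above the separated molecules at ωB97M-V/def2-TZVP//B3LYP-D3(BJ)/def2-SVP in the gas phase. Passing to free energy yields a 34.3 kcal/mol barrier in free energy (harmonic, 1 atm) above the separated molecules at ωB97M-V/def2-TZVP//B3LYP-D3(BJ)/def2-SVP in the gas phase. Treating the low modes after Grimme yields a 34.9 kcal/mol barrier in free energy (low modes after Grimme, 1 atm) above the separated molecules at ωB97M-V/def2-TZVP//B3LYP-D3(BJ)/def2-SVP in the gas phase. A standard state fixes the conditions at which each species is counted: for dissolved molecules it is unit molar concentration, in place of the atmosphere of pressure used for a gas. On the molar scale the harmonic treatment stands at a 32.4 kcal/mol barrier in free energy (harmonic, 1 M) above the separated molecules at ωB97M-V/def2-TZVP//B3LYP-D3(BJ)/def2-SVP in the gas phase, and the Grimme treatment stands at a 33.0 kcal/mol barrier in free energy (low modes after Grimme, 1 M) above the separated molecules at ωB97M-V/def2-TZVP//B3LYP-D3(BJ)/def2-SVP in the gas phase.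

The count can also start elsewhere, at the minimum where the two partners lie in contact at the reactant end of the path. From this complex the saddle point stands at a 26.3 kcal/mol barrier in electronic energy above the complex of the two partners at ωB97M-V/def2-TZVP//B3LYP-D3(BJ)/def2-SVP in the gas phase. The same starting point, taken in free energy, carries a 28.0 kcal/mol barrier in free energy (low modes after Grimme, 1 M) above the complex of the two partners at ωB97M-V/def2-TZVP//B3LYP-D3(BJ)/def2-SVP in the gas phase. Counted from the complex of the two partners the barrier in electronic energy at B3LYP-D3(BJ)/def2-SVP in the gas phase is 9.3 kcal/mol higher than counted from the separated molecules. Keep basis-set superposition in mind: with a double-zeta basis, partners that sit close use each other's basis functions, so the complex and the saddle point both come out a few kcal/mol too low relative to the separated molecules.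

The path ends at the product. The step has a reaction energy of -46.2 kcal/mol in electronic energy between the minima at the two ends of the path at ωB97M-V/def2-TZVP//B3LYP-D3(BJ)/def2-SVP in the gas phase. The same two ends carry a reaction energy of -54.9 kcal/mol in electronic energy between the minima at the two ends of the path at B3LYP-D3(BJ)/def2-SVP in the gas phase. The step closes with a reaction energy of -52.1 kcal/mol in electronic energy between the separate, relaxed molecules of the two sides at ωB97M-V/def2-TZVP//B3LYP-D3(BJ)/def2-SVP in the gas phase. The blind forecast of -35.0 kcal/mol for the reaction energy in electronic energy between the separate, relaxed molecules of the two sides at ωB97M-V/def2-TZVP//B3LYP-D3(BJ)/def2-SVP in the gas phase lies 17.1 kcal/mol over the calculated value.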